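`C[Si](C)(C)C[C@H:1]1[CH:9]=[CH:5][CH2:7][N:3]=[N:8]1`

C1 of this ring carries a trimethylsilylmethyl group, a methylene that links C1 to a silicon atom with three methyl groups on it, and C7 at the other end of the ring is a plain methylene with two hydrogens: `C[Si](C)(C)C[C@H:1]1[CH:9]=[CH:5][CH2:7][N:3]=[N:8]1>>C[Si](C)(C)C/[CH:1]=[CH:9]\[CH:5]=[CH2:7].[N:3]#[N:8]`. As drawn, from left to right, this step is a retro-Diels-Alder loss of dinitrogen from a 3,6-dihydropyridazine to a diene.

Going round the reactant from C1, the ring runs C1, C9, C5, C7, N3, N8 and back to C1, six atoms in all. C1 is the one stereocentre as drawn, with one hydrogen beside its side chain. C9 and C5 carry one hydrogen each and share the ring's carbon-carbon double bond, which has C1 next to it on one side and C7 on the other. N3 and N8 share a nitrogen-nitrogen double bond and carry no hydrogen. N8 stands on C1, the carbon with the side chain, and N3 stands on the ring methylene C7, so each nitrogen is held to the carbon skeleton by one single bond. The silicon atom sits one carbon away from C1 and takes part in no bond change.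

Two bonds break, C1-N8 and C7-N3. C1-C9 rises to a double bond, and C5-C7 rises to a double bond. C9-C5 drops to a single bond. N3-N8 rises to a triple bond. The products are dinitrogen and an open-chain diene with four carbons in a row, C1, C9, C5, C7. In it C1 bears one hydrogen and the side chain, C7 is a terminal methylene, and the C1-C9 double bond is drawn cis.

In this class one molecule passes through the saddle point; level, geometries and harmonic frequencies: B3LYP-D3(BJ)/def2-SVP, gas phase; both barriers count from the reactant at its lowest located minimum. The energy that vibrations keep at absolute zero, the zero-point energy, differs between starting point and saddle point: that difference is added. 12.5 kcal/mol in electronic energy, 10.7 kcal/mol with zero-point energy: a correction of -1.8 kcal/mol. Four in five of 337 counted reactions of the class show a correction from -2.0 kcal/mol to -1.6 kcal/mol, median -1.8 kcal/mol. What to try on a further reaction of the class: take off 1.8 kcal/mol, allow a margin of 0.2 kcal/mol; at least four cases in five stayed inside that. 12.5 kcal/mol less 1.8 kcal/mol leaves 10.7 kcal/mol; computed: 10.7 kcal/mol; the gap, 0.0 kcal/mol, lies inside the margin.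

How often such an estimate holds was counted on some computed cases of the class; for further cases it may hold less often.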